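What happens to the reacting atoms when acetic acid reacts with ethenol, and what barrier does the step carry? In acetic acid, `C[C:7](=O)[OH:5]`, the carbonyl carbon C7 bears a methyl group, a doubly bonded oxygen and the hydroxyl oxygen O5. In ethenol, `O[CH:4]=[CH2:6]`, the double bond joins C4, which bears a hydroxyl group and one hydrogen, to C6, a methylene end. The product as drawn is `C[C:7](=O)[C@@H:4](O)[CH2:6][OH:5]`. A class here gathers steps in which the same bonds change; in this step a carbon-carbon bond forms, a carbon-oxygen bond forms, a carbon-oxygen bond breaks and a carbon-carbon double bond becomes a single bond; its fellow members are steps that start from two molecules, from a public data set, recomputed here. Membership goes by the changing bonds and by which of them share an atom, not by what else the molecules bear; the largest member has 10 non-hydrogen atoms.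

The reacting atoms are C7 and O5 of the acid with C4 and C6 of ethenol. The new bond C7-C4 joins the carbonyl carbon of the acid to the hydroxyl-bearing carbon of ethenol. The new bond O5-C6 joins the hydroxyl oxygen of the acid to the methylene end. C7-O5 breaks, and C4-C6 drops to a single bond. At the saddle point C7, C4, C6 and O5 form a ring of four atoms. In the product, C7 is a ketone carbon bearing the methyl group, its doubly bonded oxygen and C4. C4 is now a stereocentre bearing its hydroxyl group, one hydrogen, C7 and C6. C6 is a methylene carbon bearing O5, and O5 is the oxygen of a new primary alcohol group.

Both barriers count from the separated molecules, at B3LYP-D3(BJ)/def2-SVP, with geometries and harmonic frequencies of that level, as ideal gases at 298.15 K and 1 atm each; in this class two molecules meet at the saddle point. A free energy of activation holds more than the electronic barrier: the changes in zero-point energy and thermal enthalpy, and the entropy change times minus the temperature. This step's barrier is 63.3 kcal/mol in electronic energy and 75.9 kcal/mol in free energy: a correction of +12.6 kcal/mol. The entropy term alone comes to +13.2 kcal/mol: at the saddle point two molecules move as one unit, and free motion has turned into vibration. +12.6 kcal/mol is the median correction over 170 of the class's steps, and +9.8 kcal/mol to +14.2 kcal/mol holds four in five of them; the step told here lies inside that range. With 12.6 kcal/mol added, the electronic barrier met the barrier in free energy within 2.8 kcal/mol in at least four of five counted steps; the same serves for a further step of the class. For this step the sum is 75.9 kcal/mol, the computed barrier 75.9 kcal/mol: a gap of 0.0 kcal/mol, inside the margin.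

How often such an estimate holds was counted on some computed cases of the class; for further cases it may hold less often.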